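Start with the groups in `[CH2:4]=[N+:6]=[N-:9].Fc1ccc(C[C:8]#[CH:7])cc1>>Fc1ccc(C[C:8]2=[CH:7][N:9]=[N:6][CH2:4]2)cc1`. C4 is a bare methylene end, bonded to N6, and N6 is bonded to the end nitrogen N9. On the other partner, C7 is the alkyne end and carries one hydrogen. C8 carries a methylene group, and that leads on to a para-fluorophenyl ring. As drawn, from left to right, this step is a 1,3-dipolar cycloaddition of a diazo compound to an alkyne. Two bonds form, C4-C8 and N9-C7. C4-N6 drops to a single bond, C7-C8 drops from a triple to a double bond, and the right side holds a five-membered ring.

The forecaster reasoned that the methylene beside C8 would insulate the alkyne from the fluorinated ring. It thought the benzyl group would act as a plain alkyl group. The forecaster judged the diazo partner to be a compact, reactive dipole with a small orbital gap. It expected both new bonds to be partly formed at the saddle point. It also expected a barrier below that of a simple unactivated alkene with a dipole. For the overall energy, the forecaster reasoned that two pi bonds would become two new sigma bonds. It assumed that the stabilised diazo unit would be lost and that a five-membered ring would be gained. It expected a smaller gain than for an aromatic product, yet it still expected a strongly exothermic step.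

Now for figures: unless something else is named, an energy here is an electronic energy at ωB97M-V/def2-TZVP on geometries from B3LYP-D3(BJ)/def2-SVP in the gas phase and a barrier is counted from the separated molecules. The calculation gives a barrier of 16.7 kcal/mol at ωB97M-V/def2-TZVP//B3LYP-D3(BJ)/def2-SVP in the gas phase, in electronic energy, above the separated molecules. The blind forecast of 15.0 kcal/mol for the barrier in electronic energy above the separated molecules at ωB97M-V/def2-TZVP//B3LYP-D3(BJ)/def2-SVP in the gas phase lies 1.7 kcal/mol under the calculated value and counts as a hit.

The other starting point is the complex that the partners form. From there the climb is a barrier of 20.7 kcal/mol at ωB97M-V/def2-TZVP//B3LYP-D3(BJ)/def2-SVP in the gas phase, in electronic energy, above the complex of the two partners. The geometry's own method also has a gap between these two zeros. Counted from the complex of the two partners the barrier in electronic energy at B3LYP-D3(BJ)/def2-SVP in the gas phase is 5.2 kcal/mol higher than counted from the separated molecules. One caution: in a basis of this size each partner borrows the other's basis functions once the two are close, which lowers the complex and the transition state by a few kcal/mol against the separated molecules (basis-set superposition).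

The structures can stay while the method changes. Keeping the structures of the saddle point and of the minima on both sides as B3LYP-D3(BJ)/def2-SVP gave them, the barrier in electronic energy above the separated molecules in the gas phase is 13.1 kcal/mol at B3LYP-D3(BJ)/def2-SVP, 15.4 kcal/mol at B3LYP-D3(BJ)/def2-TZVP, 12.2 kcal/mol at PBE0-D3(BJ)/def2-SVP, 16.0 kcal/mol at ωB97X-D/def2-SVP and 16.7 kcal/mol at ωB97M-V/def2-TZVP. Each of the other methods can then be set against the starting method. In electronic energy in the gas phase, the change from B3LYP-D3(BJ)/def2-SVP to B3LYP-D3(BJ)/def2-TZVP//B3LYP-D3(BJ)/def2-SVP raises the barrier, counted from the separated molecules, by 2.3 kcal/mol. In electronic energy in the gas phase, the change from B3LYP-D3(BJ)/def2-SVP to PBE0-D3(BJ)/def2-SVP//B3LYP-D3(BJ)/def2-SVP moves the barrier, counted from the separated molecules, by 0.9 kcal/mol: the two values count as about the same. In electronic energy in the gas phase, the change from B3LYP-D3(BJ)/def2-SVP to ωB97X-D/def2-SVP//B3LYP-D3(BJ)/def2-SVP raises the barrier, counted from the separated molecules, by 2.9 kcal/mol.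

Last comes the surrounding medium. At B3LYP-D3(BJ)/def2-SVP, in electronic energy, a conductor-like polarizable continuum model of acetonitrile in place of the gas phase raises the barrier, counted from the separated molecules, by 1.7 kcal/mol. At B3LYP-D3(BJ)/def2-SVP, in electronic energy, the SMD (solvation model based on density) continuum model of acetonitrile in place of the gas phase moves the barrier, counted from the separated molecules, by 0.9 kcal/mol: the two values count as about the same. At B3LYP-D3(BJ)/def2-SVP, in electronic energy, a conductor-like polarizable continuum model of toluene in place of the gas phase moves the barrier, counted from the separated molecules, by 1.0 kcal/mol: the two values count as about the same. At B3LYP-D3(BJ)/def2-SVP, in electronic energy, the SMD (solvation model based on density) continuum model of toluene in place of the gas phase moves the barrier, counted from the separated molecules, by 0.4 kcal/mol: the two values count as about the same.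

That leaves where the step leads. The path closes with a reaction energy of -50.0 kcal/mol at B3LYP-D3(BJ)/def2-SVP in the gas phase, in electronic energy, between the minima at the two ends of the path. Its two ends also show a reaction energy of -52.8 kcal/mol at ωB97M-V/def2-TZVP//B3LYP-D3(BJ)/def2-SVP in the gas phase, in electronic energy, between the minima at the two ends of the path. The two sides as separate molecules come to a reaction energy of -56.8 kcal/mol at ωB97M-V/def2-TZVP//B3LYP-D3(BJ)/def2-SVP in the gas phase, in electronic energy, between the separate, relaxed molecules of the two sides. The blind forecast of -50.0 kcal/mol for the reaction energy in electronic energy between the separate, relaxed molecules of the two sides at ωB97M-V/def2-TZVP//B3LYP-D3(BJ)/def2-SVP in the gas phase lies 6.8 kcal/mol over the calculated value.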